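A: Here is the step. `C#C[C@]12O[C@H]3OC[C@H]4C(=O)O[C@H](C[C@@]4(C)[C@@H]1[C:6]3=[O:4])[C@]2(C)O.[RuH:1]<-1<-2<-3<-4<-5<-6([N](S(=O)(=O)C)CC[NH2:3]1)<-[cH]1[cH]2[cH]6[cH]5[cH]3[cH]41>>C#C[C@]12O[C@H]3OC[C@H]4C(=O)O[C@H](C[C@@]4(C)[C@@H]1[C@@H:6]3[OH:4])[C@]2(C)O.[Ru:1]<-1<-2<-3<-4<-56([N](CC[NH:3]6)S(C)(=O)=O)<-[cH]6[cH]1[cH]2[cH]3[cH]5[cH]64`. Which bonds change?

B: By the drawing, C6-H1 and O4-H3 form, and Ru1-H1 and N3-H3 break.

A: What kind of step is that?

B: As drawn, the step is a transfer of two hydrogens, one from ruthenium and one from nitrogen, to a carbonyl group.

A: What sits on the metal?

B: At the start Ru1 bears benzene and a mesylated ethylenediamine. The same metal carries the hydride H1, the amine nitrogen N3 of the chelate carries H3, and the other nitrogen bears the sulfonyl group. The two molecules make up one complex at the start and at the end.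

A: And the partner?

B: C6 is a ketone carbon inside a polycyclic lactone, with O4 as its oxygen and an acetal carbon beside it. Elsewhere the cage bears an ethynyl group and a tertiary alcohol. The energies and coordinates were produced by a neural network potential named OrbMol v2.

A: What about the forecast?

B: The forecaster was given the structures, the type of step, the method and a remark on the start, and no number. The forecaster reasoned that the sulfonyl group weakened the chelate as a donor, which held the hydride on Ru1 back somewhat, yet also stabilised the amido product and made H3 on N3 more acidic. It judged that the benzene ring, lacking methyl donors, left the metal electron-poor and the hydride fairly reactive. It reasoned that the carbonyl at C6 was activated by the neighbouring acetal carbon and by the strained cage, whose angle strain would ease as C6 turned tetrahedral. Against this, it weighed the crowded cage, which hindered approach and might limit favourable contacts at the transition state. It expected a concerted, asynchronous passage in which hydride transfer led while H3 stayed mostly on N3 and hydrogen-bonded to O4. It judged the barrier to be of no great height, and it reasoned that the activated ketone offset the usual cost of forming the alcohol, leaving the step a little uphill. At the transition state it expected Ru1-H1 stretched only a little and H1 still well away from C6.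

A: What did the calculation give at the saddle point?

B: At the saddle point C6-H1 reads 1.37 Å, and Ru1-H1 reads 1.79 Å in the transition structure. O4-H3 comes to 1.67 Å in the transition state, while N3-H3 is 1.04 Å at the saddle point. O4-C6 is 1.27 Å in the transition structure, and Ru1-N3 is 2.12 Å in the transition structure. The angle Ru1-H1-C6 measures 140° at the saddle point, and the angle N3-H3-O4 measures 149° in the transition structure.

A: Does that settle a single passage?

B: A stop on the way, at an ion pair in which only the hydride has moved, is not ruled out by this method, and it would mean a second saddle point.

A: And lengths in the reactant and product forms?

B: Bond lengths at the start and the end are left out, as too few were checked.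

A: Then the energies.

B: OrbMol v2 was fitted to ωB97M-V/def2-TZVPD; a small network trained at that level on like steps corrected its electronic energies. Zero-point energy is left out of the electronic energies, while a hydrogen moves in this step. The scale is gas-phase electronic energy, from the first minimum. The reactant form faces a barrier that comes to 12.2 kcal/mol. The start is one located arrangement of the partners, in one conformer, which need not be the lowest.

A: And the product form?

B: The second minimum sits 2.4 kcal/mol below the first. There C6 is a secondary alcohol carbon in the same cage, and N3 is an amido nitrogen on Ru1.

A: How did the forecaster do on energy?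

B: On the barrier the forecaster said 10.0 kcal/mol, which is 2.2 kcal/mol too low. For end minus start the forecast was 1.5 kcal/mol, 3.9 kcal/mol too high.

A: And on geometry?

B: The forecast of 1.50 Å for C6-H1 in the transition structure ended up 0.13 Å too long. On Ru1-H1 in the transition state the forecaster offered 1.74 Å, which is 0.05 Å too short.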